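Read the drawing with me and start at the reacting atoms: `C[Si](C)(C)C[C:1]1=[CH:11][C@:10]2(C)[N:6]=[N:7][C@H:8]1[N:9]=[N:5]2>>C[Si](C)(C)C[c:1]1[cH:8][n:7][n:6][c:10](C)[cH:11]1.[N:9]#[N:5]`. C10 carries a methyl group and C8 a hydrogen. C1 stands next to C8 and carries the trimethylsilylmethyl group, while C11 links C1 to C10. Which bonds go? C10-N5 and N9-C8 break, so N5 and N9 leave the molecule as dinitrogen and a six-membered ring of C1, C11, C10, N6, N7 and C8 remains. The step drawn here, read from left to right, is a retro-Diels-Alder loss of dinitrogen from the bicyclic adduct of an azine and an alkyne.

What should you expect from these structures alone? The forecaster reasoned that an aromatic ring and dinitrogen with its very strong triple bond would both form here. It concluded that the step should be very strongly downhill. The forecaster expected a low barrier because the leaving fragment would be so stable. It thought that the bridge would need little reorganisation.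

So how high is the climb? Energies are given in electronic energy at ωB97M-V/def2-TZVP//B3LYP-D3(BJ)/def2-SVP in the gas phase and a barrier is counted from the reactant at its lowest located minimum, unless something else is named. For this step the calculation finds a 2.1 kcal/mol barrier above the reactant at its lowest located minimum, in electronic energy at ωB97M-V/def2-TZVP//B3LYP-D3(BJ)/def2-SVP in the gas phase. The blind forecast of 14.0 kcal/mol for the barrier in electronic energy above the reactant at its lowest located minimum at ωB97M-V/def2-TZVP//B3LYP-D3(BJ)/def2-SVP in the gas phase came out 11.9 kcal/mol too high.

Now keep the same saddle point and change the kind of energy. Zero-point energy is the vibrational energy that a molecule keeps even at absolute zero. With that term in, the climb comes out as a 1.3 kcal/mol barrier above the reactant at its lowest located minimum, in electronic energy with zero-point energy at ωB97M-V/def2-TZVP//B3LYP-D3(BJ)/def2-SVP in the gas phase. The next kind brings you to a 1.3 kcal/mol barrier above the reactant at its lowest located minimum, in enthalpy at ωB97M-V/def2-TZVP//B3LYP-D3(BJ)/def2-SVP in the gas phase. Then you reach a 1.1 kcal/mol barrier above the reactant at its lowest located minimum, in free energy (harmonic, 1 atm) at ωB97M-V/def2-TZVP//B3LYP-D3(BJ)/def2-SVP in the gas phase. What about the low modes? Treated separately, they give a 1.2 kcal/mol barrier above the reactant at its lowest located minimum, in free energy (low modes after Grimme, 1 atm) at ωB97M-V/def2-TZVP//B3LYP-D3(BJ)/def2-SVP in the gas phase. And the standard state? Moved to the other one, the low-mode treatment gives a 1.2 kcal/mol barrier above the reactant at its lowest located minimum, in free energy (low modes after Grimme, 1 M) at ωB97M-V/def2-TZVP//B3LYP-D3(BJ)/def2-SVP in the gas phase.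

What do other levels make of the same geometries? The barrier in electronic energy above the reactant at its lowest located minimum in the gas phase, always with the saddle point and the minima on both sides as optimised at B3LYP-D3(BJ)/def2-SVP, comes to 1.2 kcal/mol at B3LYP-D3(BJ)/def2-SVP, 0.6 kcal/mol at B3LYP-D3(BJ)/def2-TZVP, 1.8 kcal/mol at M06-2X/6-311+G(d,p), 2.3 kcal/mol at ωB97X-D/6-311+G(d,p) and 2.1 kcal/mol at ωB97M-V/def2-TZVP. As one comparison, set against B3LYP-D3(BJ)/def2-SVP, ωB97X-D/6-311+G(d,p)//B3LYP-D3(BJ)/def2-SVP raises the barrier, counted from the reactant at its lowest located minimum, by 1.1 kcal/mol; both barriers are in electronic energy in the gas phase.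

Does a solvent change the barrier? The barrier, counted from the reactant at its lowest located minimum, moves by 0.0 kcal/mol on the way from the gas phase into a conductor-like polarizable continuum model of acetonitrile, at B3LYP-D3(BJ)/def2-SVP, in electronic energy: the two values count as about the same. Switching the solvent, the barrier, counted from the reactant at its lowest located minimum, moves by 0.1 kcal/mol on the way from the gas phase into the SMD (solvation model based on density) continuum model of toluene, at B3LYP-D3(BJ)/def2-SVP, in electronic energy: the two values count as about the same.

Where does the step lead? The path closes with a reaction energy of -63.8 kcal/mol between the minima at the two ends of the path, in electronic energy at ωB97M-V/def2-TZVP//B3LYP-D3(BJ)/def2-SVP in the gas phase. Another figure is a reaction energy of -61.3 kcal/mol between the separate, relaxed molecules of the two sides, in electronic energy at ωB97M-V/def2-TZVP//B3LYP-D3(BJ)/def2-SVP in the gas phase. The blind forecast of -70.0 kcal/mol for the reaction energy in electronic energy between the separate, relaxed molecules of the two sides at ωB97M-V/def2-TZVP//B3LYP-D3(BJ)/def2-SVP in the gas phase came out 8.7 kcal/mol too low.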